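Which groups sit on the reacting atoms in `C[SiH:7](C)[CH2:3][C:6](c1ccc([N+](=O)[O-])cc1)=[O:5]>>C[SiH:7](C)[O:5][C:6](c1ccc([N+](=O)[O-])cc1)=[CH2:3]`? Si7 carries two methyl groups and one hydrogen, and its fourth bond runs to C3. C3 is a methylene carbon with two hydrogens, and it stands between Si7 and the carbonyl carbon C6. C6 has three neighbours: O5 through a double bond, C3, and an aryl ring. O5 is bonded to C6 alone. As drawn, from left to right, this step is a 1,3-shift of a silyl group from carbon to oxygen.

What is the aryl group? It is a benzene ring with a nitro group para to the ring carbon bonded to C6. The nitro group has a formal plus charge on nitrogen and a formal minus charge on one oxygen, and the molecule as a whole is neutral. The ring and the nitro group are drawn alike on both sides of the arrow.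

Which bonds change? Four bonds change, all among Si7, C3, C6 and O5. Si7-O5 forms. Si7-C3 breaks. C3-C6 rises to a double bond. C6-O5 drops to a single bond. Si7 keeps its two methyl groups and its hydrogen, and C3 keeps its two hydrogens. No atom is gained or lost, so reactant and product are isomers.

What is new in the product? It is a silyl enol ether, `[CH2:3]=[C:6]([O:5][SiH:7](C)C)c1ccc([N+](=O)[O-])cc1`. O5 now links Si7 and C6, and C3 is now a terminal methylene carbon doubly bonded to C6.

Barriers from the reactant at its lowest located minimum, in electronic energy, in the gas phase, on geometries optimised at B3LYP-D3(BJ)/def2-SVP. -0.5 kcal/mol: by so much this step's barrier moves from M06-2X/def2-TZVP, 30.8 kcal/mol, to ωB97M-V/def2-TZVP, 30.3 kcal/mol. Over 118 steps of the class, computed alike, that change has a median of -0.6 kcal/mol; its middle eight tenths run from -0.9 kcal/mol to -0.4 kcal/mol: this step lies inside that span. The barrier at M06-2X/def2-TZVP with the class's median added came within 0.3 kcal/mol of the barrier at ωB97M-V/def2-TZVP in eight of ten or more of these steps: allow for as much on a next step of the class. This step's own sum, 30.2 kcal/mol, misses its barrier at ωB97M-V/def2-TZVP by 0.1 kcal/mol: within the allowance; with nothing added the two barriers lie 0.5 kcal/mol apart; this step is itself among the 118 steps counted.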